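What could the forecaster see? The structures, and which bonds change. What could it not see? Any number of the calculation. So the text starts where it started, with the step as drawn: `N#Cc1cccc([C@H:1]2[CH:4]=[CH:3][CH2:11][CH:7]=[CH:6]2)c1>>N#Cc1cccc(-[c:1]2[cH:4][cH:3][cH:11][cH:7][cH:6]2)c1.[H][H]`.

The step drawn here, read from left to right, is a loss of dihydrogen from a cyclohexa-1,4-diene to an arene.

What can be read off the drawing? The six-membered ring holds two saturated carbons opposite each other, C1 and C11. C1 carries H1 and the aryl ring with its cyano group in the meta position, and C11 carries H11. C4-C3 and C7-C6 are the double bonds of the ring. One bond forms, H1-H11, and two break, H1-C1 and C11-H11.

The forecaster reasoned that H1 and H11 would leave in one concerted event, with the new bond forming as the two carbon-hydrogen bonds broke. It pictured the electrons of those two bonds and of the two double bonds moving in a cyclic array. The forecaster argued that both carbon-hydrogen bonds would have to be substantially broken before the ring could feel the gain of becoming an arene. The forecaster reasoned that the height of the barrier would stem from the short hydrogen-hydrogen contact in the cyclic arrangement. The aryl group on C1 was thought to lower that barrier slightly, and the remote cyano group was thought to shift it only mildly. The forecaster expected C11-H11 to be clearly stretched at the top of the path, and H1-H11 should stand somewhat longer than in free dihydrogen. The forecaster judged that the cost of the cyclic transfer would put the transition state in the middle of the path.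

What has to be known now is the energy.

What follows is electronic energy at ωB97M-V/def2-TZVP on geometries from B3LYP-D3(BJ)/def2-SVP in the gas phase wherever nothing else is named, with each barrier counted from the reactant at its lowest located minimum. Overall the step comes out with a reaction energy of -1.4 kcal/mol in electronic energy between the separate, relaxed molecules of the two sides at ωB97M-V/def2-TZVP//B3LYP-D3(BJ)/def2-SVP in the gas phase. And how high is the climb between the two sides? The climb comes out as a 49.0 kcal/mol barrier in electronic energy above the reactant at its lowest located minimum at ωB97M-V/def2-TZVP//B3LYP-D3(BJ)/def2-SVP in the gas phase. The blind forecast of 41.0 kcal/mol for the barrier in electronic energy above the reactant at its lowest located minimum at ωB97M-V/def2-TZVP//B3LYP-D3(BJ)/def2-SVP in the gas phase lies 8.0 kcal/mol under the calculated value.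

Next comes the geometry, and the first thing to ask about is the new bond. Dihydrogen ends with H1-H11 measuring 0.76 Å at the product end of the path, and the path passes through H1-H11 measuring 1.05 Å at the transition state. The forecast of 1.02 Å for H1-H11 is 0.03 Å shorter than the calculated value and counts as a hit.

What of the bonds that break? The optimised structures have C11-H11 measuring 1.11 Å at the reactant end of the path, then C11-H11 measuring 1.46 Å at the transition state. The forecast of 1.42 Å for C11-H11 is 0.04 Å shorter than the calculated value and counts as a hit. On the other saturated carbon the path has H1-C1 measuring 1.11 Å at the reactant end of the path, then H1-C1 measuring 1.50 Å at the transition state.

Lengths alone leave open how much bonding remains. By bond order is meant the Wiberg bond order in the IAO basis, by charge the IAO charge, at B3LYP-D3(BJ)/def2-SVP. The new bond stands at an H1-H11 bond order of 0.40 at the transition state. The bond order of H1-C1 at the transition state, 0.46, and that of C11-H11, 0.48, are about the same.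

What has happened inside the ring meanwhile? Around C1 the calculation has a C1-C4 bond order of 1.15 at the transition state and a C1-C6 bond order of 1.16. Around C11 it has a C3-C11 bond order of 1.17 and a C11-C7 bond order of 1.17. The two bonds drawn double show a C4-C3 bond order of 1.72 and a C7-C6 bond order of 1.72.

Do the two hydrogens carry charge as they go? H1 shows 0.13 e on H1 at the reactant end of the path, then 0.03 e on H1 at the transition state. H11 shows 0.14 e on H11 at the reactant end of the path, then 0.04 e on H11 at the transition state.

One question remains: how far has each bond come, and do the breaking bonds keep pace with each other? H1-H11 has made 40% of its change in bond order. H1-C1 has made 50% of its change in bond order, and C11-H11 has made 48% of its change in bond order. Along the path H1-C1 and C11-H11 change together, with a synchronicity of 0.94 at the transition state. The three forming and breaking bonds have made 46% of their change in bond order on average at the transition state. On the question of position, the blind forecast that the transition state would be central holds: this is a central transition state.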